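The bonds to be made and broken are read off the labelled reaction `CC(=O)O/[CH:3]=[CH:6]\[CH:7]=[CH2:1].O=C[CH:2]=[CH2:5]>>CC(=O)O[C@H:3]1[CH:6]=[CH:7][CH2:1][C@H:2](C=O)[CH2:5]1`. One partner is an open-chain diene whose four carbons run C3, C6, C7, C1, with double bonds at C6-C3 and C1-C7. C3 carries the oxygen of an acetate ester, C6 and C7 carry one hydrogen each, and C1 is a methylene end. The other partner is acrolein, an aldehyde whose double bond C2-C5 links C2, the carbon bearing the formyl group, to C5, a methylene end. C1-C2 forms and C3-C5 forms, each a new carbon-carbon single bond between an end of the diene and a carbon of the alkene. No connection between atoms is lost. C6-C3, C1-C7 and C2-C5 each drop to a single bond, and C7-C6 rises to a double bond. The transition state on this path is endo, the formyl group being the reference group, and s-cis. The product is new in its ring of six carbon atoms, in which C3 and C2 are stereocentres bearing the acetate oxygen and the formyl group. A card (a summary in numbers, counted over reactions of one class) of this reaction's class rests on 31 reactions that we have computed ourselves; each is, as drawn, a Diels-Alder reaction; all of them pair a 1-substituted open-chain diene with a monosubstituted alkene; where a reaction has more than one path, the card counts the one that puts the dienophile's carbonyl, cyano or nitro group on its double bond endo (under the diene, towards its two inner carbons) and places the carbon that bears it 1,3 to the diene's substituted carbon on the new ring. The level is ωB97M-V/def2-TZVP//B3LYP-D3(BJ)/def2-SVP in the gas phase, the energies are electronic, and a barrier counts from the separated molecules. The card's barriers: median 18.5 kcal/mol; eight in ten from 14.6 kcal/mol to 22.4 kcal/mol. As an estimate for a member left out, the median of the others has a mean absolute error of 3.6 kcal/mol; for 10% of the members it lies within two kcal/mol. Without this reaction in the count the card's median, its estimate, is 17.6 kcal/mol. This reaction's barrier from the calculation itself is 19.9 kcal/mol. Of the card's barriers eight in ten fill a range, and this one lies inside it. At 2.3 kcal/mol too low, the estimate's miss is smaller than the card's mean error of 3.6 kcal/mol. The two forming bonds go by length on the card: the shorter of each reaction with the shorter ones, the longer with the longer; at the saddle point, the shorter forming bond (C3-C5 here) measures 2.06 Å to 2.15 Å in eight of ten of the card's reactions, 2.11 Å by the card's estimate and 2.06 Å in the calculation; the longer forming bond (C1-C2 here) measures 2.33 Å to 2.52 Å in eight of ten of the card's reactions, 2.42 Å by the card's estimate and 2.48 Å in the calculation.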